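`[CH:9]#[N+:2][O-:3].C[C:6](C)=[S:4]>>C[C:6]1(C)[O:3][N:2]=[CH:9][S:4]1`

`Cl[C:9]#[N+:2][O-:3].C[C:6](C)=[S:4]>>C[C:6]1(C)[O:3][N:2]=[C:9](Cl)[S:4]1`

The two reactions shown share their class: either one, taken from left to right as drawn, is a 1,3-dipolar cycloaddition of a nitrile oxide to a thiocarbonyl group.

Both the hydrogen member and the chloro member take the same thiocarbonyl partner, whose C6 carries two methyl groups and a double bond to S4, and both join it to a nitrile oxide, in which C9 is triply bonded to N2 and N2 carries O3. On the left-hand side of each reaction stand these two separate molecules; on the right-hand side stands one five-membered ring, running C6, O3, N2, C9, S4. The right-hand side has two bonds that the left-hand side lacks: C9-S4 and O3-C6. S4-C6 drops to a single bond. C9-N2, triple on the left, is double on the right. The formal charges on N2 and O3 are gone on the right. The one changed group is the substituent on C9: a hydrogen atom in the hydrogen member, a chlorine atom in the chloro member. On both sides it sits directly on C9, an atom whose bonds change.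

Two reaction energies within 1.0 kcal/mol of each other are too close to call; otherwise the more negative one is named as the lower; the structures of reactants and products were optimised once, in the gas phase, and both media use them; the reaction energies compared are electronic ones, from the single level B3LYP-D3(BJ)/def2-SVP; both reaction energies are defined alike: the difference between the separate, relaxed molecules of the two sides, with the left-hand side subtracted.

The reaction energies in the gas phase are -40.7 kcal/mol (the hydrogen member) and -49.1 kcal/mol (the chloro member); the two differ by 8.4 kcal/mol, with the chloro member the lower.

The hydrogen member has a reaction energy of -39.6 kcal/mol in a conductor-like polarizable continuum model of toluene, the chloro member one of -48.0 kcal/mol; the difference comes to 8.4 kcal/mol, and the lower value belongs to the chloro member.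

Run the chloro member's reaction forwards and the hydrogen member's backwards, on paper: the energy of that exchange is the chloro member's reaction energy less the hydrogen member's.

From the gas phase to the conductor-like model of toluene, +1.1 kcal/mol is the shift of the hydrogen member's reaction energy and +1.1 kcal/mol that of the chloro member's; the difference is -8.4 kcal/mol both times: unchanged to the tenth.

For this class the count runs over 83 pairs, which draw on 59 reactions: signs aside, the median is 1.0 kcal/mol for a reaction energy's shift and 0.1 kcal/mol for a difference's change, and 0.5 kcal/mol bounds the change in eight pairs out of ten; a lower member can be named in the gas phase in 55 pairs: in the conductor-like model of toluene the same member is lower in 53, the other in none, and the call is too close in 2; this pair is part of that count.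

For one more pair from the class, take the difference as it stands in the gas phase and use that value in the conductor-like model of toluene: eight pairs out of ten stay within 0.5 kcal/mol; of the 55 ranked pairs the ranking survives in 53; one reaction energy alone shifts by 1.0 kcal/mol in the median, at least double the 0.1 kcal/mol of a difference; whether the continuum model is right in itself, these counts do not say.

The rule holds exactly here: the difference is the same to the tenth at both settings; and the chloro member keeps the lower reaction energy from the gas phase to the conductor-like model of toluene.

How often such an estimate holds was counted on some computed cases of the class; for further cases it may hold less often.

On the same geometries the more reliable ωB97M-V/def2-TZVP gives gas-phase reaction energies of -47.3 kcal/mol for the hydrogen member and -57.1 kcal/mol for the chloro member.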